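The question: starting from the ring drawn here, which bonds change between which labelled atoms, and what barrier does this one step carry?

In `O=[S:4]1(=O)[CH2:6][CH:8]=[C:3](C2CCCC2)[CH2:2]1>>O=[S:4]=O.C1CCC([C:3]([CH:8]=[CH2:6])=[CH2:2])C1`, a cyclopentyl group sits on C3 and two oxygens sit on S4, and the methylene carbons C2 and C6 stand next to S4.

As drawn, from left to right, this step is a cheletropic loss of sulfur dioxide from a 3-sulfolene to a diene.

The reactant is a five-membered ring of one sulfur and four carbons. Going round it from the sulfur, S4 is bonded to C6, C6 to C8, C8 to C3, C3 to C2, and C2 back to S4. The ring holds one double bond, C8-C3, between the two ring carbons that are not bonded to S4. C8 carries one hydrogen, and C3 carries the cyclopentyl group in place of a hydrogen. C6 and C2 carry two hydrogens each. The ring is unsymmetrical as drawn: its one substituent stands on C3, so C2 is the methylene neighbour of the substituted alkene carbon, and C6 is the methylene neighbour of C8.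

Two bonds break, C6-S4 and C2-S4, and these are the two bonds that hold the sulfur in the ring. S4 keeps its two oxygens and leaves as sulfur dioxide, a separate molecule of three atoms, so one reactant gives two products. C6-C8 rises to a double bond. C3-C2 rises to a double bond. C8-C3 drops to a single bond. No new bond forms between atoms that were apart, and no hydrogen moves. The carbon chain that remains is open: its ends, C6 and C2, are methylene termini that bear no sulfur, and the cyclopentyl group stays on C3.

B3LYP-D3(BJ)/def2-SVP for energies, geometries and harmonic frequencies alike, an ideal gas at 298.15 K and 1 atm; in this class one molecule passes through the saddle point, and barriers count from the reactant at its lowest located minimum. From electronic to Gibbs free energy a barrier adds three changes: zero-point energy, thermal enthalpy, and entropy times minus the temperature. In electronic energy 19.2 kcal/mol, in free energy 17.1 kcal/mol: this reaction's correction comes to -2.1 kcal/mol. The entropy term alone comes to -0.5 kcal/mol: a single molecule keeps its translation and nearly all its rotation on the way to the saddle point. Four in five of 488 counted reactions of the class show a correction from -3.3 kcal/mol to -1.8 kcal/mol, median -2.6 kcal/mol; here it lies inside that range. For a further reaction of the class: its electronic barrier less 2.6 kcal/mol, margin 0.8 kcal/mol: enough in at least four of five counted reactions. Here: 19.2 kcal/mol less 2.6 kcal/mol leaves 16.6 kcal/mol, against 17.1 kcal/mol computed: 0.5 kcal/mol apart, inside the margin. On the same geometries the more reliable ωB97M-V/def2-TZVP gives this step an electronic barrier of 34.6 kcal/mol.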